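`O=[C:6]=[CH:8]F.C1C[CH:5]=[CH:3]O1`

Let me fix what stays the same. Both reactions use the same ring alkene, `[CH:5]1=[CH:3]OCC1`, a five-membered ring with one oxygen. Both use a ketene. In both, C8-C3 forms and C6-C5 forms, and a four-membered ring closes onto the old one. C3 is the alkene carbon bonded to the ring oxygen. C5 is the other alkene carbon. C6 is the carbonyl carbon of the ketene, and C8 is its outer carbon.

Now the one change. It sits on C8, an atom that takes up a new bond. In `O=[C:6]=[CH:8]F` C8 carries a fluorine. In `C=C=O` that place holds a hydrogen. The fluoro reaction written out is `O=[C:6]=[CH:8]F.C1C[CH:5]=[CH:3]O1>>O=[C:6]1[C@@H:8](F)[C@H:3]2OCC[C@@H:5]12`.

What do I want to know? How high is each barrier? How long are the two new bonds at each transition state? What charge sits on C8?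

I start with the energies, and I state the convention once: barriers are counted from the separated molecules; unless something else is named they are given in electronic energy, in the gas phase, at ωB97M-V/def2-TZVP//B3LYP-D3(BJ)/def2-SVP. According to the calculation, from the hydrogen member to the fluoro member the barrier in electronic energy above the separated molecules at ωB97M-V/def2-TZVP//B3LYP-D3(BJ)/def2-SVP in the gas phase goes down by 13.9 kcal/mol, from 15.7 kcal/mol to 1.8 kcal/mol.

Now the transition states. One note on terms: charges are IAO charges and bond orders are Wiberg bond orders in the IAO basis, at B3LYP-D3(BJ)/def2-SVP.

The changed group is on C8. I ask about C8-C3 at once. In the optimised structures, C8-C3 at the transition state of the fluoro member, 2.81 Å, is longer than that bond at the transition state of the hydrogen member, 2.63 Å.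

Next the bond at the ketene's carbonyl carbon. Here C6-C5 at the transition state of the fluoro member, 1.99 Å, is longer than that bond at the transition state of the hydrogen member, 1.67 Å.

Which of the two bonds has come further in each member? For the fluoro case, at the transition state of the fluoro member, C6-C5 is further along than C8-C3. For the parent, C6-C5 is further along than C8-C3 at the transition state of the hydrogen member.

Where along the path does each saddle point lie? I find that the transition state of the fluoro member is early, and that the transition state of the hydrogen member is central.

Now charges. I take C8 itself, where the charge on C8 at the transition state of the fluoro member, -0.05 e, is more positive than that at the transition state of the hydrogen member, -0.46 e. On the alkene side, the charge on C3 at the transition state of the fluoro member, 0.15 e, is more negative than that at the transition state of the hydrogen member, 0.19 e. For its neighbour, the charge on C5 at the transition state of the hydrogen member, -0.19 e, and that at the transition state of the fluoro member, -0.20 e, are about the same.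

Where does each step end? The computed result is that the reaction energy in electronic energy between the separate, relaxed molecules of the two sides at ωB97M-V/def2-TZVP//B3LYP-D3(BJ)/def2-SVP in the gas phase for the fluoro member, -40.3 kcal/mol, is lower than that for the hydrogen member, -25.9 kcal/mol.

I check the geometry's own level as well, where the barrier in electronic energy above the separated molecules at B3LYP-D3(BJ)/def2-SVP in the gas phase for the fluoro member, -2.9 kcal/mol, is lower than that for the hydrogen member, 9.9 kcal/mol.

Does the C6-C5 distance at the transition state go along with the barrier in this pair?

In this pair the lower barrier in electronic energy above the separated molecules at ωB97M-V/def2-TZVP//B3LYP-D3(BJ)/def2-SVP in the gas phase goes with the longer C6-C5 distance at the transition state.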